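What could the forecaster see? It had the structures, the bonds that change, the method and the medium, and no number from any calculation. The structures are these: `[CH2:3]=[NH+:4][CH2-:1].C[C:7](C)=[CH:2]C1OCCO1>>C[C:7]1(C)[CH2:3][NH:4][CH2:1][C@@H:2]1C1OCCO1`. The step drawn here, read from left to right, is a 1,3-dipolar cycloaddition of an azomethine ylide to an alkene. Partner A is `[CH2:3]=[NH+:4][CH2-:1]`, which bears C1, C3 and N4, and partner B is `C[C:7](C)=[CH:2]C1OCCO1`, which bears C2 and C7. C1 and C3 carry only hydrogens. C7 bears two methyl groups, and C2 bears a dioxolane ring. Two bonds form, C3-C7 and C1-C2, and they close a five-membered ring through N4. C3-N4 and C7-C2 drop to single bonds. None of this says how hard the step is, or how the reacting atoms stand at the point of greatest energy.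

The forecaster reasoned that an unsubstituted ylide would be highly nucleophilic. It expected additions of such a ylide to have intrinsically low barriers. It reasoned that a trisubstituted alkene with no activation would push the barrier up again. It expected the two methyl groups on C7 to add to the cost of approach at that carbon. From these opposing pulls the forecaster inferred a figure for the barrier. It thought C2 would be the easier end to reach, and it expected the bond at C2 to be the shorter of the two forming bonds. The forecaster pictured an early transition state with both forming bonds still long.

What has to be known first is the height of the climb. What follows is electronic energy at ωB97M-V/def2-TZVP on geometries from B3LYP-D3(BJ)/def2-SVP in the gas phase, with each barrier counted from the complex of the two partners, wherever nothing else is named. The calculation arrives at a barrier that comes to 10.0 kcal/mol above the complex of the two partners, in electronic energy at ωB97M-V/def2-TZVP//B3LYP-D3(BJ)/def2-SVP in the gas phase. The blind forecast of 14.0 kcal/mol for the barrier in electronic energy above the complex of the two partners at ωB97M-V/def2-TZVP//B3LYP-D3(BJ)/def2-SVP in the gas phase lies 4.0 kcal/mol over the calculated value. Where does the path end? Its far side brings a reaction energy that comes to -63.6 kcal/mol between the minima at the two ends of the path, in electronic energy at ωB97M-V/def2-TZVP//B3LYP-D3(BJ)/def2-SVP in the gas phase.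

What does each partner pay to reach the saddle point? The electronic distortion energy of partner A at B3LYP-D3(BJ)/def2-SVP in the gas phase, 6.0 kcal/mol, and that of partner B, 6.9 kcal/mol, are about the same. Against that payment stands an electronic interaction energy of -17.1 kcal/mol between the two distorted partners at the transition state at B3LYP-D3(BJ)/def2-SVP in the gas phase. Which pair of frontier orbitals is the closer match? The gap from the HOMO of partner A to the LUMO of partner B at B3LYP-D3(BJ)/def2-SVP, 4.6 eV, is smaller than the gap from the HOMO of partner B to the LUMO of partner A at B3LYP-D3(BJ)/def2-SVP, 6.8 eV.

An energy says nothing yet about geometry, and the forming bonds need checking one at a time. How long is the bond at C7? The optimised structure has a C3-C7 distance of 2.53 Å at the transition state. The forecast of 2.50 Å for C3-C7 is 0.03 Å shorter than the calculated value and counts as a hit. And the bond at C2? Here the same structure has a C1-C2 distance of 2.48 Å. The forecast of 2.20 Å for C1-C2 is 0.28 Å shorter than the calculated value. For scale, the product ring has a C3-C7 distance of 1.58 Å at the product end of the path and a C1-C2 distance of 1.55 Å.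

A distance still leaves open how much bonding exists at that point, and how much charge has moved. The bond orders are of Wiberg's kind, in the IAO basis and the charges are IAO charges, at B3LYP-D3(BJ)/def2-SVP. On the charge, partner A has given up 0.14 e of charge at the transition state. The saddle point itself has C3-C7 with a bond order of 0.22 at the transition state and C1-C2 with a bond order of 0.22, while the drawn double bonds stand at C3-N4 with a bond order of 1.35 and C7-C2 with a bond order of 1.62. Does the path pause anywhere on its way? The path runs in one stage, and along the path C1-C2 and C3-C7 change together. How do the two forming bonds compare at the saddle point? At the transition state, C3-C7 and C1-C2 are about equally far along, with a synchronicity of 0.99 at the transition state. Measured against the whole change, the two forming bonds have made 23% of their change in bond order on average at the transition state. The blind forecast that the transition state would be early holds: this is an early transition state.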